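Every bond stays where it is across this step, and the molecule at the end carries the same drawing as the molecule at the start: `Cc1noc(C)c1-c1cc2nc(C3CC3)[nH:6][c:3]2[c:4](-[c:9]2[c:8]([CH3:12])[nH]n[c:10]2[CH:7]2C[CH2:5]2)[cH:11]1`. Look at the single bond C9-C4, which ties a pyrazole ring to the six-membered ring of a benzimidazole; an isoxazole ring hangs from the far side of that same six-membered ring and stands by as a spectator. The step is a turn around the bond linking two aromatic rings, through the plane. Keep the cyclopropyl group and the methyl group on the pyrazole in view as you read the drawing. Of the four atoms beside the axis, C10 bears a branched alkyl carbon, C8 bears a methyl group, C3 belongs to a fused ring and C11 bears a hydrogen. Going through the plane brings C10 past C11 and C8 past C3. Everything quoted in this note has one origin. The structures and energies were obtained with a neural network potential named OrbMol v2.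

A forecaster looked only at the drawing and the motion. The forecaster counted substituents on both flanks of C9 and a fusion carbon at C3, with only H11 on C11, and took the start to be strongly twisted, pulled a little away from perpendicular by some conjugation and a weak attraction between H6 and the pyrazole face. In the flat form the forecaster saw H12 pressing on H6 and H7 pressing on H11 at once, and judged the first the harder contact. The five-membered geometry on both sides seemed to soften this, with the exterior angles of the pyrazole splaying C8 and C10 away from the bond and the fused ring holding the nitrogen back. The cyclopropyl group could turn its methine hydrogen inward and the methyl group could gear, the forecaster reasoned. Stretching of C9-C4, bending of the rings out of plane and a small conjugation gain counted as further relief, and the forecaster settled on a barrier far milder than a comparable pair of six-membered rings would give.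

The zero is the first minimum, with gas-phase electronic energy, unless said otherwise. The step demands a climb of 10.7 kcal/mol in electronic energy to the saddle point, and the full reckoning gives 12.8 kcal/mol as the free energy of activation at 298 K (low modes treated after Grimme). The path was traced from a single initial conformer. The guess of 15.0 kcal/mol for the barrier in electronic energy lay 4.3 kcal/mol too high. Now compare the two ends of the step. End minus start is 0.6 kcal/mol in electronic energy, too little to call one the lower. In free energy at 298 K the end lies at 0.5 kcal/mol against the start. Turn next to the shape along the way. The angle between the two ring planes reads 2° at the top of the barrier, against about 55° in the starting form and about 50° in the final form. On the twist at the start the forecaster named 66°, which is about 11° too wide. The contacts come after that. On the edge where C10 faces C11, the closest contact at the top of the barrier is H7···H11 at 2.03 Å. Where C8 passes C3, H12···H6 closes to 1.87 Å at the top of the barrier. The passage with C10 facing C3 was not computed. Two further readings complete the sketch of the bond and its neighbours. In the starting form the angle C8-C9-C4 is 128°, at the top of the barrier 131°, in the final form 128°. The torsion angle C10-C9-C4-C3 is -179° at the top of the barrier. The dihedral angle C9-C10-C7-C5 measures 86° at the top of the barrier, and the group joined through C10-C7 turns as well. One line of provenance goes at the foot of this note. The potential mimics ωB97M-V/def2-TZVPD.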